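I start from the ring of five reacting atoms at the saddle point of this step: `CC[N:4]=[N+:9]=[N-:6].C/[CH:1]=[CH:3]\[N+](=O)[O-]>>CC[N:4]1[N:9]=[N:6][C@H:3]([N+](=O)[O-])[C@@H:1]1C`. The step drawn here, read from left to right, is a 1,3-dipolar cycloaddition of an azide to an alkene.

I read the left side. N4 carries the ethyl group, and N4, N9 and N6 make up the azide chain. C1 carries the methyl group, C3 carries the nitro group, and C1 and C3 share the double bond. Now the right side. N4-C1 forms. N6-C3 forms. Those are the two new bonds, and they close a five-membered ring of N4, N9, N6, C3 and C1 in the product. C1-C3 drops to a single bond. N4-N9 drops to a single bond.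

That is all I can read from the drawing, so I write down what stays open. How high is the saddle point above the two separated molecules? How much energy does the whole step release? How far do those two numbers differ from level to level? I fix the structures now: the saddle point and the minima on both sides were optimised at B3LYP-D3(BJ)/def2-SVP, and every other level here is a single point on those structures.

What follows is electronic energy at B3LYP-D3(BJ)/def2-SVP in the gas phase wherever nothing else is named, with each barrier counted from the separated molecules.

I begin at the geometry's own level. The calculation gives an 11.1 kcal/mol barrier at B3LYP-D3(BJ)/def2-SVP in the gas phase, in electronic energy, above the separated molecules. For the whole step it has a -27.1 kcal/mol reaction energy at B3LYP-D3(BJ)/def2-SVP in the gas phase, in electronic energy, between the separate, relaxed molecules of the two sides.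

Next comes a 19.1 kcal/mol barrier at B3LYP/def2-SVP//B3LYP-D3(BJ)/def2-SVP in the gas phase, in electronic energy, above the separated molecules. The two ends of the step stand at a -19.9 kcal/mol reaction energy at B3LYP/def2-SVP//B3LYP-D3(BJ)/def2-SVP in the gas phase, in electronic energy, between the separate, relaxed molecules of the two sides. I note the shift. Set against B3LYP-D3(BJ)/def2-SVP, B3LYP/def2-SVP//B3LYP-D3(BJ)/def2-SVP raises the barrier, counted from the separated molecules, by 8.0 kcal/mol, both in electronic energy in the gas phase.

Last comes a 14.9 kcal/mol barrier at M06-2X/6-311+G(d,p)//B3LYP-D3(BJ)/def2-SVP in the gas phase, in electronic energy, above the separated molecules. The two ends of the step come out at a -31.4 kcal/mol reaction energy at M06-2X/6-311+G(d,p)//B3LYP-D3(BJ)/def2-SVP in the gas phase, in electronic energy, between the separate, relaxed molecules of the two sides. One shift remains to note. Set against B3LYP-D3(BJ)/def2-SVP, M06-2X/6-311+G(d,p)//B3LYP-D3(BJ)/def2-SVP raises the barrier, counted from the separated molecules, by 3.8 kcal/mol, both in electronic energy in the gas phase.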